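`C[C:6]1=[CH:5][CH:4]=[CH:9][C@@H:8]1[SiH3:3]`

On the saturated ring carbon C8 sit the silyl group, with its silicon labelled Si3, and a hydrogen. The silicon carries three hydrogens and has C8 as its one carbon partner. Bonded to C8 on one side is C6, which carries the methyl group. Bonded to C8 on the other side is C9, which carries a hydrogen and no other group. C4 and C5 complete the ring, each with a hydrogen of its own, C4 joined to C9 and C5 joined to C6. The starting molecule, `C[C:6]1=[CH:5][CH:4]=[CH:9][C@@H:8]1[SiH3:3]`, is a cyclopentadiene ring with a methyl group on a diene carbon and a silyl group on the saturated carbon beside it.

The silyl group walks one place along the ring, to the carbon on the side that has no methyl group. Si3-C9 forms and Si3-C8 breaks in the same step. The double bonds of the ring shift in that step too: C8-C6 rises to a double bond and C4-C5 rises to a double bond, while C9-C4 drops to a single bond and C5-C6 drops to a single bond. The methyl group and every hydrogen keep their partners.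

The product, `C[C:6]1=[CH:8][C@@H:9]([SiH3:3])[CH:4]=[CH:5]1`, is again a cyclopentadiene ring carrying the same two groups. Its saturated carbon is now C9, which holds the silyl group and its own hydrogen. C8 is now a diene carbon with its hydrogen. The methyl group stays on C6. In the product, C8 stands between the methyl-bearing C6 and the silyl-bearing C9, so one ring carbon separates the two groups.

For this reaction's class there is a card, counted over 43 reactions that we computed ourselves; as drawn, each is a [1,5]-sigmatropic shift of a silyl group around a cyclopentadiene ring, and each has a path that joins its two ends; all of them are computed here along the path that moves the silyl group from the saturated ring carbon to the neighbouring ring carbon on the side away from the ring's other group, and start from a 5-(dimethylsilyl)cyclopentadiene with a group at position 1, a 5-silylcyclopentadiene with a group at position 1 or a 5-(trimethylsilyl)cyclopentadiene with a group at position 1. Energies are electronic energies at ωB97M-V/def2-TZVP//B3LYP-D3(BJ)/def2-SVP in the gas phase; a barrier counts from the minimum at the reactant end of the path. On the card the middle eight tenths of the barriers run from 12.3 kcal/mol to 14.3 kcal/mol, around a median of 12.8 kcal/mol. As an estimate for a member left out, the median of the others has a mean absolute error of 0.7 kcal/mol; for 91% of the members it lies within two kcal/mol. The card's estimate for this reaction, made without it, comes to 12.8 kcal/mol. The barrier from the calculation itself is 13.5 kcal/mol. Among the card's barriers this one lies inside the span that holds eight of ten. The estimate is 0.7 kcal/mol too low; this miss is about as large as the card's mean error, 0.7 kcal/mol. At the saddle point, for Si3-C9 eight of ten of the card's reactions have 2.14 Å to 2.20 Å, the card estimates 2.15 Å, and the calculation gives 2.14 Å; for Si3-C8 eight of ten of the card's reactions have 2.14 Å to 2.19 Å, the card estimates 2.16 Å, and the calculation gives 2.14 Å. The saddle point is central, judged by how far the bond changes have come.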